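`c1csc([C:3]#[CH:4])c1.Cl[B:6](Cl)[Cl:7]`

Reading the drawing, C3 carries a thiophene ring, joined through the ring carbon next to sulfur, C4 carries one hydrogen, and B6 carries three chlorines, one of them labelled Cl7: `c1csc([C:3]#[CH:4])c1.Cl[B:6](Cl)[Cl:7]>>Cl[B:6](Cl)/[C:3](c1cccs1)=[CH:4]\[Cl:7]`. As drawn, from left to right, this step is a haloboration of an alkyne, boron and the halogen adding to one side over four centres.

The left side holds two separate molecules, the alkyne ethynylthiophene and boron trichloride, and no atom in either has a formal charge. The right side holds one molecule, an alkene whose double-bond carbons are C3 and C4. Two bonds are new on the product side, C3-B6 and C4-Cl7. One bond is gone, B6-Cl7: Cl7 passes from boron to C4. C3-C4 is drawn as a triple bond on the left and as a double bond on the right. In the product, C3 has three neighbours: C4, the ring carbon and B6. C4 also has three: C3, Cl7 and its hydrogen. Boron has three neighbours on both sides of the arrow: three chlorines in the reactant, two chlorines and C3 in the product. Across the double bond, the thiophene ring on C3 and the hydrogen on C4 are drawn on the same side, opposite B6 and Cl7.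

All energies are electronic energies in the gas phase; one set of geometries, optimised at B3LYP-D3(BJ)/def2-SVP, serves both levels; reaction energies are differences between the separate, relaxed molecules of the two sides. For this step the calculation gives a reaction energy of -14.4 kcal/mol at M06-2X/def2-TZVP and of -15.5 kcal/mol at ωB97M-V/def2-TZVP: the reaction energy shifts by -1.1 kcal/mol. Among the 62 steps counted for this class, the median shift is -1.2 kcal/mol and eight of ten fall between -1.7 kcal/mol and -0.5 kcal/mol; this step is among those counted and lies inside that span. On a further step of the class, take 1.2 kcal/mol off the value at M06-2X/def2-TZVP, and the result estimates that step's reaction energy at ωB97M-V/def2-TZVP, with a margin of 0.7 kcal/mol (how far that span reaches from its median); it is the shift's spread that the margin measures: how near either level comes to the true value is another matter. For this step the rule yields -14.4 kcal/mol less 1.2 kcal/mol, that is -15.6 kcal/mol; the calculation at ωB97M-V/def2-TZVP has -15.5 kcal/mol; the difference, 0.1 kcal/mol, is inside the margin.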